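Let me look at the step as drawn: `CCOC(=O)[C@H:6]([CH:2]=[CH2:7])[O:4][C:9](C(F)(F)F)=[NH:1]>>CCOC(=O)/[CH:6]=[CH:2]/[CH2:7][NH:1][C:9](C(F)(F)F)=[O:4]`

I start with what sits on the reacting atoms. C6 bears the ethyl ester group, O4 and C2. C2 is double-bonded to C7, and C7 is a methylene end. O4 links C6 to C9. C9 bears the trifluoromethyl group and is double-bonded to N1. N1 carries one hydrogen. I trace the chain: N1, C9, O4, C6, C2, C7. That makes six atoms, with N1 and C7 at its two ends.

Now I compare the two sides. N1-C7 forms. O4-C6 breaks. C9-O4 rises to a double bond, and so does C6-C2. N1-C9 drops to a single bond, and so does C2-C7.

The step drawn here, read from left to right, is a [3,3]-sigmatropic rearrangement of an allylic imidate to an amide (the Overman type).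

I turn to the calculation. The saddle point and the minima on both sides were optimised at B3LYP-D3(BJ)/def2-SVP in the gas phase. At the saddle point, the reacting atoms form a ring of six atoms, in a chair. Every other level is a single point on those geometries. How high is the barrier at the geometry's own level? What does each other level do to it? And what becomes of the reaction energy?

Unless the sentence names something else, read every energy as electronic energy at B3LYP-D3(BJ)/def2-SVP in the gas phase and every barrier as measured from the reactant at its lowest located minimum.

I begin with the shifts. I take the level that shares its basis set and the name of its functional: from B3LYP-D3(BJ)/def2-SVP to B3LYP/def2-SVP//B3LYP-D3(BJ)/def2-SVP the barrier, counted from the reactant at its lowest located minimum, rises by 2.0 kcal/mol; both barriers are in electronic energy in the gas phase. Next, another functional on that basis set: from B3LYP-D3(BJ)/def2-SVP to PBE0-D3(BJ)/def2-SVP//B3LYP-D3(BJ)/def2-SVP the barrier, counted from the reactant at its lowest located minimum, rises by 4.1 kcal/mol; both barriers are in electronic energy in the gas phase. Then a third functional on the same basis set: from B3LYP-D3(BJ)/def2-SVP to ωB97X-D/def2-SVP//B3LYP-D3(BJ)/def2-SVP the barrier, counted from the reactant at its lowest located minimum, rises by 7.3 kcal/mol; both barriers are in electronic energy in the gas phase. I keep that functional and change the basis set: from B3LYP-D3(BJ)/def2-SVP to ωB97X-D/6-311+G(d,p)//B3LYP-D3(BJ)/def2-SVP the barrier, counted from the reactant at its lowest located minimum, rises by 5.2 kcal/mol; both barriers are in electronic energy in the gas phase. One level remains, with its own functional and basis set: from B3LYP-D3(BJ)/def2-SVP to M06-2X/def2-TZVP//B3LYP-D3(BJ)/def2-SVP the barrier, counted from the reactant at its lowest located minimum, rises by 8.6 kcal/mol; both barriers are in electronic energy in the gas phase.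

Now the barriers themselves, in that order of levels. I start from a barrier of 30.7 kcal/mol at B3LYP-D3(BJ)/def2-SVP in the gas phase, in electronic energy, above the reactant at its lowest located minimum. I write down a barrier of 32.7 kcal/mol at B3LYP/def2-SVP//B3LYP-D3(BJ)/def2-SVP in the gas phase, in electronic energy, above the reactant at its lowest located minimum. Next stands a barrier of 34.8 kcal/mol at PBE0-D3(BJ)/def2-SVP//B3LYP-D3(BJ)/def2-SVP in the gas phase, in electronic energy, above the reactant at its lowest located minimum. Then comes a barrier of 38.0 kcal/mol at ωB97X-D/def2-SVP//B3LYP-D3(BJ)/def2-SVP in the gas phase, in electronic energy, above the reactant at its lowest located minimum. With the basis set changed, I note a barrier of 35.9 kcal/mol at ωB97X-D/6-311+G(d,p)//B3LYP-D3(BJ)/def2-SVP in the gas phase, in electronic energy, above the reactant at its lowest located minimum. The remaining level has a barrier of 39.3 kcal/mol at M06-2X/def2-TZVP//B3LYP-D3(BJ)/def2-SVP in the gas phase, in electronic energy, above the reactant at its lowest located minimum.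

Now the reaction energies, in the same order. I start from a -24.1 kcal/mol reaction energy at B3LYP-D3(BJ)/def2-SVP in the gas phase, in electronic energy, between the reactant and the product, each at its lowest located minimum. I write down a -25.4 kcal/mol reaction energy at B3LYP/def2-SVP//B3LYP-D3(BJ)/def2-SVP in the gas phase, in electronic energy, between the reactant and the product, each at its lowest located minimum. Next stands a -25.6 kcal/mol reaction energy at PBE0-D3(BJ)/def2-SVP//B3LYP-D3(BJ)/def2-SVP in the gas phase, in electronic energy, between the reactant and the product, each at its lowest located minimum. Then comes a -25.1 kcal/mol reaction energy at ωB97X-D/def2-SVP//B3LYP-D3(BJ)/def2-SVP in the gas phase, in electronic energy, between the reactant and the product, each at its lowest located minimum. With the basis set changed, I note a -23.9 kcal/mol reaction energy at ωB97X-D/6-311+G(d,p)//B3LYP-D3(BJ)/def2-SVP in the gas phase, in electronic energy, between the reactant and the product, each at its lowest located minimum. The remaining level has a -19.7 kcal/mol reaction energy at M06-2X/def2-TZVP//B3LYP-D3(BJ)/def2-SVP in the gas phase, in electronic energy, between the reactant and the product, each at its lowest located minimum.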